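Read from the structures as drawn, the step is `Clc1ccc([C:6]2=[CH:2][C:7](=[O:5])[C:9](=[O:3])[O:10]2)cc1>>Clc1ccc([C:6]([CH:2]=[C:7]=[O:5])=[O:10])cc1.[C-:9]#[O+:3]`. The step drawn here, read from left to right, is a loss of carbon monoxide from a furan-2,3-dione to an alpha-oxoketene.

Which groups sit at the atoms of the bonds that break? C9 carries the carbonyl oxygen O3 and is bonded to O10 and C7. C7 carries the carbonyl oxygen O5. O10 is also bonded to C6, which bears the para-chlorophenyl group and a double bond to C2, and C2 carries one hydrogen. These five atoms, C6, C2, C7, C9 and O10, make up a five-membered ring.

Which bonds are lost? O10-C9 breaks, and C9-C7 breaks. No new bond forms between separate atoms.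

What do the two broken bonds make of the fragments? C9 and O3 make up `[C-:9]#[O+:3]`, drawn with a triple bond, a formal negative charge on C9 and a formal positive charge on O3.

What becomes of the remaining chain? O10-C6 rises to a double bond. C2-C6 drops to a single bond. C7-C2 rises to a double bond. The open chain `[O:5]=[C:7]=[CH:2][C:6](=[O:10])c1ccc(Cl)cc1` has the aryl ring on the carbonyl carbon C6 and ends at the ketene carbon C7.

Barriers are told in electronic energy, at B3LYP-D3(BJ)/def2-SVP; every barrier is taken from the reactant at its lowest located minimum; the geometries are those optimised in the gas phase, and a solvent model enters by single-point energies on them. The barrier of this step is 31.8 kcal/mol in a conductor-like polarizable continuum model of acetonitrile, 33.0 kcal/mol in the SMD (solvation model based on density) continuum model of acetonitrile: the change of model shifts the barrier by +1.2 kcal/mol. Across the 368 steps counted in this class, the same change of model shifts the barrier by +1.2 kcal/mol in the median, and by +0.9 kcal/mol to +1.5 kcal/mol in eight of ten; this step, itself counted, lies within that span. When a further step of the class is taken up, the class's rule gives that step's barrier in the SMD model of acetonitrile as the one in the conductor-like model of acetonitrile plus 1.2 kcal/mol, plus or minus 0.3 kcal/mol, the span's greatest distance from the median; such a margin leaves each model's own error aside. Put to this step, the rule gives 31.8 kcal/mol plus 1.2 kcal/mol, or 33.0 kcal/mol: to the tenth the barrier computed in the SMD model of acetonitrile; the barrier in the conductor-like model of acetonitrile, left as it is, lies 1.2 kcal/mol from the value computed in the SMD model of acetonitrile.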